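Question: how high is the barrier of the step `c1ccc(S[C:5]([CH:9]=[CH2:1])=[CH2:3])cc1.FC[CH:7]=[O:6]>>FC[C@@H:7]1[CH2:3][C:5](Sc2ccccc2)=[CH:9][CH2:1][O:6]1` at each of six levels of theory, when every level works on the structures of a single optimisation?

The bonds C3-C7 and C1-O6 have to form, and neither molecule loses an atom. C7-O6 drops to a single bond, C3-C5 drops to a single bond and C9-C1 drops to a single bond, while C5-C9 rises to a double bond. As drawn, from left to right, this step is a hetero-Diels-Alder reaction of a diene with a heterodienophile.

The diene `[CH2:1]=[CH:9][C:5](=[CH2:3])Sc1ccccc1` carries a phenylthio group on C5, and its two ends are C3 and C1. The heterodienophile `[O:6]=[CH:7]CF` brings C7 and O6, with a fluoromethyl group on C7. C3 meets C7 and C1 meets O6. The product `FC[C@@H:7]1[CH2:3][C:5](Sc2ccccc2)=[CH:9][CH2:1][O:6]1` is a ring of six atoms as drawn, with O6 bonded to both C1 and C7.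

The saddle point and the minima on both sides were optimised at B3LYP-D3(BJ)/def2-SVP in gas phase. At that saddle point the reacting atoms form a ring of six atoms, and its shape is exo. Every other level here is a single point on those structures. How high is the barrier at the geometry's own level? What does each single point give for the barrier and for the reaction energy, and what is its shift against the geometry's own level?

Unless something else is named, an energy here is an electronic energy at B3LYP-D3(BJ)/def2-SVP in the gas phase and a barrier is counted from the separated molecules. For this step the calculation arrives at a barrier that comes to 13.5 kcal/mol above the separated molecules, in electronic energy at B3LYP-D3(BJ)/def2-SVP in the gas phase. Across the whole step stands a -31.8 kcal/mol reaction energy between the separate, relaxed molecules of the two sides, in electronic energy at B3LYP-D3(BJ)/def2-SVP in the gas phase.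

Two single points stand nearest in name to the geometry's own level, and they come first. The one on the same basis set gives a barrier that comes to 20.5 kcal/mol above the separated molecules, in electronic energy at B3LYP/def2-SVP//B3LYP-D3(BJ)/def2-SVP in the gas phase. Beside it stands a -27.2 kcal/mol reaction energy between the separate, relaxed molecules of the two sides, in electronic energy at B3LYP/def2-SVP//B3LYP-D3(BJ)/def2-SVP in the gas phase. Set against B3LYP-D3(BJ)/def2-SVP, B3LYP/def2-SVP//B3LYP-D3(BJ)/def2-SVP raises the barrier, counted from the separated molecules, by 7.0 kcal/mol; both barriers are in electronic energy in the gas phase.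

The other one, on a second basis set, yields a barrier that comes to 17.7 kcal/mol above the separated molecules, in electronic energy at B3LYP-D3(BJ)/def2-TZVP//B3LYP-D3(BJ)/def2-SVP in the gas phase. With it goes a -24.7 kcal/mol reaction energy between the separate, relaxed molecules of the two sides, in electronic energy at B3LYP-D3(BJ)/def2-TZVP//B3LYP-D3(BJ)/def2-SVP in the gas phase. Set against B3LYP-D3(BJ)/def2-SVP, B3LYP-D3(BJ)/def2-TZVP//B3LYP-D3(BJ)/def2-SVP raises the barrier, counted from the separated molecules, by 4.2 kcal/mol; both barriers are in electronic energy in the gas phase.

Next come the two single points that share a second name, one basis set after the other. The first of them has a barrier that comes to 16.1 kcal/mol above the separated molecules, in electronic energy at M06-2X/6-31G(d)//B3LYP-D3(BJ)/def2-SVP in the gas phase. Its companion is a -38.1 kcal/mol reaction energy between the separate, relaxed molecules of the two sides, in electronic energy at M06-2X/6-31G(d)//B3LYP-D3(BJ)/def2-SVP in the gas phase. Set against B3LYP-D3(BJ)/def2-SVP, M06-2X/6-31G(d)//B3LYP-D3(BJ)/def2-SVP raises the barrier, counted from the separated molecules, by 2.6 kcal/mol; both barriers are in electronic energy in the gas phase.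

The second of the pair reaches a barrier that comes to 20.3 kcal/mol above the separated molecules, in electronic energy at M06-2X/def2-TZVP//B3LYP-D3(BJ)/def2-SVP in the gas phase. For the whole step it has a -32.3 kcal/mol reaction energy between the separate, relaxed molecules of the two sides, in electronic energy at M06-2X/def2-TZVP//B3LYP-D3(BJ)/def2-SVP in the gas phase. Set against B3LYP-D3(BJ)/def2-SVP, M06-2X/def2-TZVP//B3LYP-D3(BJ)/def2-SVP raises the barrier, counted from the separated molecules, by 6.8 kcal/mol; both barriers are in electronic energy in the gas phase.

One level remains, and it uses the basis set of the geometry's own level. Here the calculation arrives at a barrier that comes to 11.7 kcal/mol above the separated molecules, in electronic energy at PBE0-D3(BJ)/def2-SVP//B3LYP-D3(BJ)/def2-SVP in the gas phase. Across the step stands a -40.3 kcal/mol reaction energy between the separate, relaxed molecules of the two sides, in electronic energy at PBE0-D3(BJ)/def2-SVP//B3LYP-D3(BJ)/def2-SVP in the gas phase. Set against B3LYP-D3(BJ)/def2-SVP, PBE0-D3(BJ)/def2-SVP//B3LYP-D3(BJ)/def2-SVP lowers the barrier, counted from the separated molecules, by 1.8 kcal/mol; both barriers are in electronic energy in the gas phase.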